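The bonds to make and break get named here by the atom labels in `O=[C:6]=[CH:2]/[CH:3]=[C:8](/c1ccc(F)cc1)[CH:4]=[CH2:1]>>O=[C:6]1[CH2:1][CH:4]=[C:8](c2ccc(F)cc2)[CH:3]=[CH:2]1`. The step drawn here, read from left to right, is a six-electron ring closure of a dienylketene to a cyclohexa-2,4-dienone.

Reading the reactant along its carbon chain gives six carbons: C6, C2, C3, C8, C4, C1. C6 is the ketene carbon. It bears no hydrogen, holds the oxygen by a double bond and is double-bonded to C2 as well. C2 has one hydrogen and a single bond to C3. C3 also has one hydrogen, and it is double-bonded to C8. C8 bears no hydrogen: it holds the fluorophenyl group, with fluorine para to the attachment, and it has a single bond to C4. C4 has one hydrogen and a double bond to C1. C1 is the methylene end of the chain, with two hydrogens. Note the drawn geometry: across the C3-C8 double bond, C2 and C4 are on the same side, with the fluorophenyl group opposite C2.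

Now the changes. C6-C1 forms, joining the two ends of the carbon chain, so a six-membered ring closes. No bond breaks outright; the remaining changes are all among the chain's bonds. C6-C2 drops to a single bond. C3-C8 drops to a single bond. C4-C1 drops to a single bond. C2-C3 rises to a double bond. C8-C4 rises to a double bond. No hydrogen changes atoms, and nothing changes inside the fluorophenyl group.

New in the product is the ring itself, with C6 as a ring ketone carbon that keeps its oxygen and now bears C1. C1 is now a ring methylene between C6 and C4.

Counted from the minimum at the reactant end of the path; in this class one molecule passes through the saddle point; all at B3LYP-D3(BJ)/def2-SVP, geometries and harmonic frequencies too, as an ideal gas at 298.15 K and 1 atm. The Gibbs free energy of activation is the electronic barrier plus the changes in zero-point energy and thermal enthalpy, plus the entropy term, which is minus the temperature times the change in entropy. This reaction's barrier: 6.8 kcal/mol in electronic energy, 7.9 kcal/mol in free energy; the correction is +1.1 kcal/mol. One molecule keeps its translation and nearly all its rotation: the entropy term alone comes to +1.9 kcal/mol. 53 reactions counted for the class: a median correction of +1.0 kcal/mol, four in five between +0.6 kcal/mol and +1.2 kcal/mol; here it lies inside that range. A margin of 0.4 kcal/mol around the electronic barrier plus 1.0 kcal/mol took in at least four in five of these reactions: keep it for a further reaction. Here: 6.8 kcal/mol plus 1.0 kcal/mol makes 7.8 kcal/mol, against 7.9 kcal/mol computed: 0.1 kcal/mol apart, inside the margin.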